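In `CC(=O)C[S:6]C`, S6 carries a methyl group and a methylene that leads on to a ketone carbonyl. In `N#C[CH2:3][Br:1]`, C3 carries two hydrogens, the cyano group and Br1. The reaction as drawn is `CC(=O)C[S:6]C.N#C[CH2:3][Br:1]>>CC(=O)C[S@@+:6](C)[CH2:3]C#N.[Br-:1]`. The left side holds two neutral molecules, and the right side holds a sulfonium cation and a bromide anion. S6-C3 forms and C3-Br1 breaks in the same step.

As drawn, from left to right, this step is a bimolecular alkylation of a sulfide by an alkyl halide to a sulfonium salt.

The forecaster reasoned that the ketone would pull electron density away from S6. It expected this sulfur to be somewhat less nucleophilic than that of a plain dialkyl thioether. The forecaster judged that S6 would still pair well with a soft carbon electrophile. It expected the cyano group to activate C3 for attack by lowering the antibonding orbital along C3-Br1. Bromide was thought to be a good leaving group with a weak bond to carbon. The forecaster reasoned that charge would be created along the path and that the polar medium should stabilize the transition state. It concluded that the barrier should lie below that of an unactivated alkyl bromide reacting with a thioether. For the reaction energy, the forecaster judged the new S6-C3 bond to be somewhat weaker than the C3-Br1 bond lost. It expected solvation of the ions to make the overall change moderately downhill.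

The level is ωB97M-V/def2-TZVP//B3LYP-D3(BJ)/ma-def2-SVP (with p functions on hydrogen) in a conductor-like polarizable continuum model of acetonitrile and the energies are given in electronic energy, unless something else is named; a barrier is counted from the separated molecules; the geometries were optimised in that medium too. Here the calculation gives an 18.9 kcal/mol barrier in electronic energy above the separated molecules at ωB97M-V/def2-TZVP//B3LYP-D3(BJ)/ma-def2-SVP (with p functions on hydrogen) in a conductor-like polarizable continuum model of acetonitrile. The blind forecast of 17.0 kcal/mol for the barrier in electronic energy above the separated molecules at ωB97M-V/def2-TZVP//B3LYP-D3(BJ)/ma-def2-SVP (with p functions on hydrogen) in a conductor-like polarizable continuum model of acetonitrile lies 1.9 kcal/mol under the calculated value and counts as a hit.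

The first term to add is zero-point energy, the vibrational energy that a molecule retains even in its lowest vibrational state. Counting that term, the step has an 18.8 kcal/mol barrier in electronic energy with zero-point energy above the separated molecules at ωB97M-V/def2-TZVP//B3LYP-D3(BJ)/ma-def2-SVP (with p functions on hydrogen) in a conductor-like polarizable continuum model of acetonitrile. Enthalpy comes next, with a 19.1 kcal/mol barrier in enthalpy above the separated molecules at ωB97M-V/def2-TZVP//B3LYP-D3(BJ)/ma-def2-SVP (with p functions on hydrogen) in a conductor-like polarizable continuum model of acetonitrile. Free energy brings a 29.7 kcal/mol barrier in free energy (harmonic, 1 atm) above the separated molecules at ωB97M-V/def2-TZVP//B3LYP-D3(BJ)/ma-def2-SVP (with p functions on hydrogen) in a conductor-like polarizable continuum model of acetonitrile. The treatment of the low modes then gives a 31.0 kcal/mol barrier in free energy (low modes after Grimme, 1 atm) above the separated molecules at ωB97M-V/def2-TZVP//B3LYP-D3(BJ)/ma-def2-SVP (with p functions on hydrogen) in a conductor-like polarizable continuum model of acetonitrile. The other standard state has a 27.8 kcal/mol barrier in free energy (harmonic, 1 M) above the separated molecules at ωB97M-V/def2-TZVP//B3LYP-D3(BJ)/ma-def2-SVP (with p functions on hydrogen) in a conductor-like polarizable continuum model of acetonitrile. With both choices made, the step comes to a 29.2 kcal/mol barrier in free energy (low modes after Grimme, 1 M) above the separated molecules at ωB97M-V/def2-TZVP//B3LYP-D3(BJ)/ma-def2-SVP (with p functions on hydrogen) in a conductor-like polarizable continuum model of acetonitrile.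

The functional is the next thing to vary, on unchanged geometries. The barrier in electronic energy above the separated molecules in a conductor-like polarizable continuum model of acetonitrile, always with the saddle point and the minima on both sides as optimised at B3LYP-D3(BJ)/ma-def2-SVP (with p functions on hydrogen), comes to 10.5 kcal/mol at B3LYP-D3(BJ)/ma-def2-SVP (with p functions on hydrogen), 10.5 kcal/mol at B3LYP-D3(BJ)/def2-TZVP, 18.0 kcal/mol at M06-2X/def2-TZVP, 13.3 kcal/mol at PBE0-D3(BJ)/def2-TZVP and 18.9 kcal/mol at ωB97M-V/def2-TZVP.

The solvent shifts come last. Going from the gas phase to a conductor-like polarizable continuum model of acetonitrile at B3LYP-D3(BJ)/ma-def2-SVP (with p functions on hydrogen), both on the geometries optimised in a conductor-like polarizable continuum model of acetonitrile, in electronic energy, lowers the barrier, counted from the separated molecules, by 7.6 kcal/mol. For a second continuum, going from the gas phase to a conductor-like polarizable continuum model of dichloromethane at B3LYP-D3(BJ)/ma-def2-SVP (with p functions on hydrogen), both on the geometries optimised in a conductor-like polarizable continuum model of acetonitrile, in electronic energy, lowers the barrier, counted from the separated molecules, by 6.6 kcal/mol. For a third continuum, going from the gas phase to a conductor-like polarizable continuum model of water at B3LYP-D3(BJ)/ma-def2-SVP (with p functions on hydrogen), both on the geometries optimised in a conductor-like polarizable continuum model of acetonitrile, in electronic energy, lowers the barrier, counted from the separated molecules, by 7.8 kcal/mol.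

The path closes with a -5.4 kcal/mol reaction energy in electronic energy between the minima at the two ends of the path at ωB97M-V/def2-TZVP//B3LYP-D3(BJ)/ma-def2-SVP (with p functions on hydrogen) in a conductor-like polarizable continuum model of acetonitrile. The geometry's own functional has a -5.5 kcal/mol reaction energy in electronic energy between the minima at the two ends of the path at B3LYP-D3(BJ)/ma-def2-SVP (with p functions on hydrogen) in a conductor-like polarizable continuum model of acetonitrile. The step also has a -0.9 kcal/mol reaction energy in electronic energy between the separate, relaxed molecules of the two sides at ωB97M-V/def2-TZVP//B3LYP-D3(BJ)/ma-def2-SVP (with p functions on hydrogen) in a conductor-like polarizable continuum model of acetonitrile. The blind forecast of -8.0 kcal/mol for the reaction energy in electronic energy between the separate, relaxed molecules of the two sides at ωB97M-V/def2-TZVP//B3LYP-D3(BJ)/ma-def2-SVP (with p functions on hydrogen) in a conductor-like polarizable continuum model of acetonitrile lies 7.1 kcal/mol under the calculated value.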